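A methyl group sits on one nitrogen of `Cn1cc[n:2]c1`, a five-membered ring with two nitrogen atoms. The other ring nitrogen is N2, and it carries no substituent. In `COC(=O)[CH2:4][Br:7]`, C4 is a methylene carbon bonded to Br7 and to the ester group. As drawn, the reaction is `Cn1cc[n:2]c1.COC(=O)[CH2:4][Br:7]>>COC(=O)[CH2:4][n+:2]1ccn(C)c1.[Br-:7]`. N2-C4 forms and C4-Br7 breaks. In the drawn product N2 is joined to C4 and bears the formal positive charge, while Br7 stands alone as bromide.

The step drawn here, read from left to right, is a Menshutkin-type alkylation of an azine or azole at nitrogen by an alkyl halide.

What should happen at these atoms? From the structures one would expect the lone pair of N2 to attack C4 and to push Br7 out. The forecaster reasoned that the other ring nitrogen should feed electron density to N2. The forecaster reasoned that the carbonyl would withdraw electron density from C4. The forecaster argued that the ester carbonyl should lower the barrier and that bromide should be a good leaving group. The forecaster pictured a single smooth stage that would carry the complex of the two partners to the ion pair. The forecaster reasoned that the medium would only partly compensate the charge separation. The forecaster concluded that the transition state should sit near the middle of the path. The forecaster expected C4-Br7 to change before N2-C4.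

Energies are given in electronic energy at B3LYP-D3(BJ)/ma-def2-SVP (with p functions on hydrogen) in a conductor-like polarizable continuum model of acetonitrile and a barrier is counted from the complex of the two partners, unless something else is named; the geometries were optimised in that medium too. The bond orders are of Wiberg's kind, in the IAO basis.

What do N2-C4 and C4-Br7 measure on the climb? Once 1% of the stretch of the path in which the bonds change lies behind, the electronic energy at B3LYP-D3(BJ)/ma-def2-SVP (with p functions on hydrogen) in a conductor-like polarizable continuum model of acetonitrile has come to 4.7 kcal/mol above the complex of the two partners; N2-C4 measures 2.55 Å (bond order 0.05), C4-Br7 measures 2.00 Å (0.90).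

Where does the transition state lie? The transition state is reached at 42% of the stretch of the path in which the bonds change. The blind forecast that the transition state would be central does not hold: the two forming and breaking bonds have made 39% of their change in bond order at the transition state, on average: by that measure (under 40% early, over 60% late) it is early; where it lies on the way, in per cent of the stretch, is another measure.

How high is the pass? The climb comes out as a barrier of 17.2 kcal/mol at ωB97M-V/def2-TZVP//B3LYP-D3(BJ)/ma-def2-SVP (with p functions on hydrogen) in a conductor-like polarizable continuum model of acetonitrile, in electronic energy, above the complex of the two partners. Beside it stands a barrier of 11.9 kcal/mol at B3LYP-D3(BJ)/ma-def2-SVP (with p functions on hydrogen) in a conductor-like polarizable continuum model of acetonitrile, in electronic energy, above the complex of the two partners. The blind forecast of 17.0 kcal/mol for the barrier in electronic energy above the complex of the two partners at B3LYP-D3(BJ)/ma-def2-SVP (with p functions on hydrogen) in a conductor-like polarizable continuum model of acetonitrile came out 5.1 kcal/mol too high.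

And the shape of the path? The blind forecast that the path would run in one stage holds: the path has a single stage.

Now the two changing bonds. N2-C4 has made half of its change by 56% of the stretch of the path in which the bonds change. C4-Br7 has made half of its change by 45% of that stretch. The blind forecast that C4-Br7 would change before N2-C4 along the path has the numbers leaning in its favour: they put C4-Br7 ahead, though not by enough on every measure for a firm call.

What do N2-C4 and C4-Br7 measure beyond the transition state? Once 50% of the stretch of the path in which the bonds change lies behind, the electronic energy at B3LYP-D3(BJ)/ma-def2-SVP (with p functions on hydrogen) in a conductor-like polarizable continuum model of acetonitrile has come to 11.3 kcal/mol above the complex of the two partners; N2-C4 measures 2.06 Å (bond order 0.41), C4-Br7 measures 2.47 Å (0.42).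

From the point at 50% of that stretch the energy has 39.2 kcal/mol yet to fall to the minimum at the product end of the path. The calculation gives a reaction energy of -27.9 kcal/mol at B3LYP-D3(BJ)/ma-def2-SVP (with p functions on hydrogen) in a conductor-like polarizable continuum model of acetonitrile, in electronic energy, between the minima at the two ends of the path.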